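`Fc1c(F)c(F)c([C@@H:1]([CH2:7][CH:4]=[CH2:5])[CH:9]=[CH2:2])c(F)c1F`

Today we begin with a ring of six atoms: walk from C1 to C9, on to C2, over to C5, then to C4, then to C7, and back to C1. You will meet these atoms at the transition state as a ring in a chair. As drawn, the reaction is `Fc1c(F)c(F)c([C@@H:1]([CH2:7][CH:4]=[CH2:5])[CH:9]=[CH2:2])c(F)c1F>>Fc1c(F)c(F)c(/[CH:1]=[CH:9]/[CH2:2][CH2:5][CH:4]=[CH2:7])c(F)c1F`. The step drawn here, read from left to right, is a Cope rearrangement.

Read the left side with me. C1 carries the pentafluorophenyl ring, one hydrogen and two carbon arms. One arm is a vinyl group, C9 double-bonded to C2. The other arm is an allyl group: the methylene C7, then C4, double-bonded to the terminal C5. C2 and C5 are the two terminal carbons, and on this side they share no bond.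

Now the right side. C1 and C9 share a trans double bond, with the fluorinated ring still on C1. C2 and C5 are two neighbouring methylene groups, and C4 and C7 make up a terminal vinyl group. C1 is a stereocentre on the left and is no stereocentre on the right.

Lay the two sides next to each other and you can read off the changes. C5-C2 forms and C7-C1 breaks. C4-C7 rises to a double bond, and C1-C9 rises to a double bond. C5-C4 drops to a single bond, and C9-C2 drops to a single bond.

Let us walk the path from the reactant end. The setting, unless another is named: electronic energy, B3LYP-D3(BJ)/def2-SVP, the gas phase, with a barrier measured from the minimum at the reactant end of the path. For the bonds, bond orders are Wiberg bond orders in the IAO basis and charges are IAO charges.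

Take C5-C2 and C7-C1: how long are they near the start of the stretch in which the bonds change? 5% into the stretch of the path in which the bonds change, the electronic energy at B3LYP-D3(BJ)/def2-SVP in the gas phase stands at 10.5 kcal/mol above the minimum at the reactant end of the path; C5-C2 is 2.62 Å long (bond order 0.05), C7-C1 is 1.63 Å long (0.90).

How high does the path go? The calculation gives a barrier that comes to 28.1 kcal/mol above the minimum at the reactant end of the path, in electronic energy at B3LYP-D3(BJ)/def2-SVP in the gas phase. Beside it stands a barrier that comes to 35.5 kcal/mol above the minimum at the reactant end of the path, in electronic energy at ωB97M-V/def2-TZVP//B3LYP-D3(BJ)/def2-SVP in the gas phase.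

Where does the transition state lie? The transition state is reached at 49% of the stretch of the path in which the bonds change. Judged by how far the bond changes have come at the transition state, 47% on average (under 40% early, over 60% late), the transition state is central; the per cent of the stretch says where it lies on the way, which is another measure. Along the path the bonds change in one stage.

And near the close of that stretch, how long are C5-C2 and C7-C1? 98% into the stretch of the path in which the bonds change, the electronic energy at B3LYP-D3(BJ)/def2-SVP in the gas phase stands at 5.5 kcal/mol above the minimum at the reactant end of the path; C5-C2 is 1.61 Å long (bond order 0.93), C7-C1 is 2.57 Å long (0.05). From the point at 98% of that stretch the energy has 10.3 kcal/mol yet to fall to the minimum at the product end of the path. The whole step comes to a reaction energy of -4.8 kcal/mol between the minima at the two ends of the path, in electronic energy at B3LYP-D3(BJ)/def2-SVP in the gas phase.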